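What does the step `COC(=O)[N-:3][N+:7](C)=[CH2:2].OC[C:1]#[CH:4]>>COC(=O)[N:3]1[N:7](C)[CH2:2][CH:4]=[C:1]1CO` join, and which bonds change between its labelled atoms?

The azomethine imine `COC(=O)[N-:3][N+:7](C)=[CH2:2]` has a chain of three labelled atoms: N3, N7 and C2. N3 carries the formal negative charge and a methoxycarbonyl group. N7 carries the formal positive charge and a methyl group, and it is double-bonded to C2, a methylene end. The alkyne `OC[C:1]#[CH:4]` has its triple bond between C1, which bears a hydroxymethyl group, and C4, which bears one hydrogen. As drawn, from left to right, this step is a 1,3-dipolar cycloaddition of an azomethine imine to an alkyne.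

The product `COC(=O)[N:3]1[N:7](C)[CH2:2][CH:4]=[C:1]1CO` is a neutral five-membered ring with two neighbouring nitrogens. Two bonds are new on the product side: C2-C4 forms between the methylene end and the hydrogen-bearing alkyne carbon, and N3-C1 forms between the nitrogen with the methoxycarbonyl group and the alkyne carbon with the hydroxymethyl group. No bond between labelled atoms is gone on the product side. C2-N7 drops to a single bond, and the formal charges on N3 and N7 are absent from the product. C4-C1, triple in the alkyne, is the double bond of the ring.

Each reaction energy is taken between the separate, relaxed molecules of the two sides; the two levels differ in how the energy is computed, not in the structures: the geometries are those of B3LYP-D3(BJ)/def2-SVP; the comparison is of electronic energies in the gas phase. The reaction energy of this step is -75.2 kcal/mol at B3LYP-D3(BJ)/def2-SVP, -72.1 kcal/mol at ωB97M-V/def2-TZVP: a shift of +3.1 kcal/mol. In this class, with 448 steps counted, the shift has a median of +1.9 kcal/mol, eight of ten from +0.8 kcal/mol to +3.0 kcal/mol; this step is among those counted and lies over that span. With a further step of this class in hand, add 1.9 kcal/mol to the value at B3LYP-D3(BJ)/def2-SVP, and the result estimates that step's reaction energy at ωB97M-V/def2-TZVP, allowing 1.1 kcal/mol, as far as that span reaches from the median; the margin is on the shift between the two levels alone, not on how accurate either level is; a margin of more than half the median (1.1 kcal/mol on 1.9 kcal/mol) leaves the sign of the shift settled in eight cases of ten and its size open between +0.8 kcal/mol and +3.0 kcal/mol: what carries over is which way, not how far. On this step: -75.2 kcal/mol plus 1.9 kcal/mol gives -73.3 kcal/mol, where ωB97M-V/def2-TZVP gives -72.1 kcal/mol, 1.2 kcal/mol away, outside the margin; taken over unchanged, the value at B3LYP-D3(BJ)/def2-SVP would lie 3.1 kcal/mol from the one at ωB97M-V/def2-TZVP.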